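`FC(F)[C:2]#[N+:6][S-:5].C[C:8]1=[CH:9]CCCC1=O`

How far does the barrier move when the methyl group on C8 becomes a methoxy group? I start with the structures. The methyl member runs `FC(F)[C:2]#[N+:6][S-:5].C[C:8]1=[CH:9]CCCC1=O>>C[C@:8]12C(=O)CCC[C@H:9]1[C:2](C(F)F)=[N:6][S:5]2`. One molecule is `FC(F)[C:2]#[N+:6][S-:5]`, with C2, N6 and S5 in a row. The other is `CC1=CCCCC1=O`, a six-membered ring ketone. The methoxy member brings `COC1=CCCCC1=O` in its place. Everything else stays as drawn.

Now the bonds. C2-C9 forms. S5-C8 forms. C9-C8 drops to a single bond. C2-N6 drops from a triple to a double bond. The varied group sits directly on C8, an atom that takes on a new bond. It stands one atom away from C9. That placing is settled, and it leaves three questions. What does the swap do to the barrier? What happens at S5-C8, the bond on the changed atom? What happens at C2-C9, one atom further out?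

Barrier now. I fix the ground for the energies: what follows is electronic energy at ωB97M-V/def2-TZVP on geometries from B3LYP-D3(BJ)/def2-SVP in the gas phase wherever nothing else is named, with each barrier counted from the separated molecules. In the calculation, going from the methyl member to the methoxy member lowers the barrier in electronic energy above the separated molecules at ωB97M-V/def2-TZVP//B3LYP-D3(BJ)/def2-SVP in the gas phase by 2.6 kcal/mol, from 4.4 kcal/mol to 1.8 kcal/mol.

On to the two transition states. The charges are IAO charges and the bond orders are of Wiberg's kind, in the IAO basis, at B3LYP-D3(BJ)/def2-SVP. The transition state is early in both members. I take the bond on the changed atom now. S5-C8 ends on C8. S5-C8 at the transition state of the methyl member, 3.02 Å, is shorter than that bond at the transition state of the methoxy member, 3.25 Å. Then C2-C9, the bond that ends on the neighbouring ring carbon. C2-C9 at the transition state of the methyl member, 2.21 Å, is shorter than that bond at the transition state of the methoxy member, 2.34 Å.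

Next I go through the charges, atom by atom. I begin at the carbon that carries the group. The charge on C8 at the transition state of the methoxy member, 0.16 e, is more positive than that at the transition state of the methyl member, -0.01 e. At C9, the charge on C9 at the transition state of the methyl member, -0.13 e, is more positive than that at the transition state of the methoxy member, -0.17 e. At the sulfur end, the charge on S5 at the transition state of the methyl member, 0.06 e, is more positive than that at the transition state of the methoxy member, -0.01 e. At C2, the charge on C2 at the transition state of the methyl member, 0.05 e, and that at the transition state of the methoxy member, 0.05 e, are about the same.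

Where does the step end? The reaction energy in electronic energy between the separate, relaxed molecules of the two sides at ωB97M-V/def2-TZVP//B3LYP-D3(BJ)/def2-SVP in the gas phase for the methoxy member, -55.3 kcal/mol, is higher than that for the methyl member, -56.6 kcal/mol. I take one more energy for the barrier. The barrier in electronic energy above the separated molecules at B3LYP-D3(BJ)/def2-SVP in the gas phase for the methyl member, -2.5 kcal/mol, is higher than that for the methoxy member, -6.3 kcal/mol.

One question remains for this pair. Does the C2-C9 distance at the transition state go along with the barrier here? In this pair the lower barrier in electronic energy above the separated molecules at ωB97M-V/def2-TZVP//B3LYP-D3(BJ)/def2-SVP in the gas phase goes with the longer C2-C9 distance at the transition state.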